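`CC(=O)[N-:9]/[N+:4](C)=[N:1]/C.C/[CH:5]=[CH:2]/OC(F)(F)F>>CC(=O)[N:9]1[N:4](C)[N:1](C)[C@H:5](C)[C@H:2]1OC(F)(F)F`

`C/[N:1]=[N+:4](\C)[N-:9]C(=O)C(F)(F)F.C/[CH:5]=[CH:2]/OC(F)(F)F>>C[N:1]1[N:4](C)[N:9](C(=O)C(F)(F)F)[C@H:2](OC(F)(F)F)[C@H:5]1C`

The two reactions shown share their class: either one, taken from left to right as drawn, is a 1,3-dipolar cycloaddition of an azimine to an alkene.

The acetyl member and the trifluoroacetyl member have the same alkene on the left-hand side, `C/[CH:5]=[CH:2]/OC(F)(F)F`: C5 and C2 are joined by a double bond, C5 carries a methyl group and C2 a trifluoromethoxy group. Its partner on the left-hand side is, in both members, an open chain of three nitrogen atoms, N1, N4 and N9. N1 and N4 each carry a methyl group and are joined by a double bond; N4 bears a formal positive charge and N9 a formal negative charge. The right-hand side of each reaction is a single molecule with a saturated five-membered ring of N9, N4, N1, C5 and C2, and it has no formal charges. Two bonds are new there: N1-C5 and N9-C2. No connection between atoms is gone, but N1-N4 drops to a single bond and C5-C2 drops to a single bond. The one group that is changed stands on N9: an acetyl group in the acetyl member, `C/[N:1]=[N+:4](\C)[N-:9]C(C)=O`, and a trifluoroacetyl group in the trifluoroacetyl member, `C/[N:1]=[N+:4](\C)[N-:9]C(=O)C(F)(F)F`. Its carbonyl carbon is bonded directly to N9 on both sides, and N9 is an atom whose bonds change: on the left-hand side it ends the nitrogen chain, on the right-hand side it is a ring atom bonded to C2 and N4. The fluorine atoms that separate the two members stand on the carbon beyond that carbonyl carbon.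

The structures of reactants and products were optimised once, in the gas phase, and both media use them; only the medium changes; the reaction energies stay electronic and at B3LYP-D3(BJ)/def2-SVP; for both members the reaction energy is taken between the separate, relaxed molecules of the two sides, right-hand side less left-hand side; lower means more negative or less positive, and a lower member is named only where the two differ by more than 1.0 kcal/mol. The acetyl member's reaction energy in the gas phase amounts to -51.5 kcal/mol, the trifluoroacetyl member's to -46.0 kcal/mol; the two differ by 5.5 kcal/mol, with the acetyl member the lower. Taken in a conductor-like polarizable continuum model of acetonitrile, the reaction energy is -46.2 kcal/mol in the acetyl member's case and -38.9 kcal/mol in the trifluoroacetyl member's, so that the acetyl member lies 7.3 kcal/mol lower. Subtracting the acetyl member's reaction energy from the trifluoroacetyl member's gives the energy of a formal exchange: the trifluoroacetyl member's reaction forwards, the acetyl member's backwards. The step from the gas phase to the conductor-like model of acetonitrile changes the reaction energy of the acetyl member by +5.3 kcal/mol and that of the trifluoroacetyl member by +7.1 kcal/mol: the difference goes from +5.5 kcal/mol to +7.3 kcal/mol, a change of 1.8 kcal/mol. For this class the count runs over 289 pairs, which draw on 214 reactions: the median shift of a reaction energy is 6.1 kcal/mol in size, the median change of a difference 1.0 kcal/mol; eight in ten differences change by 1.7 kcal/mol or less; a lower member is named in the gas phase in 224 pairs; in the conductor-like model of acetonitrile that member stays lower in 193, gives way in 1, and the call is too close in 30; that count includes this pair. Given a further pair from this class, carry the difference in the gas phase over unchanged; eight times out of ten the difference in the conductor-like model of acetonitrile lies within 1.7 kcal/mol of that; the lower member stays the lower in 193 of 224 pairs that can be ranked; one reaction energy alone shifts by 6.1 kcal/mol in the median, at least double the 1.0 kcal/mol of a difference; the 1.7 kcal/mol reflects how the differences scatter, not how accurate the continuum model is. This pair: a change of 1.8 kcal/mol in the difference, outside the 1.7 kcal/mol that covers eight pairs in ten; the ranking is the same both times: the acetyl member lies lower in the gas phase and in the conductor-like model of acetonitrile.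

How often such an estimate holds was counted on some computed cases of the class; for further cases it may hold less often.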